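Student: Which bonds are made and which are broken in `COC(=O)O[C:6]1=[C:8](C(=O)OC)[C@@H:4]2O[C@H:3]1[CH:1]=[CH:5]2>>COC(=O)O[C:6]#[C:8]C(=O)OC.o1[cH:4][cH:5][cH:1][cH:3]1`?

Tutor: Two bonds have to break, C4-C8 and C3-C6, and the bonds made are extra bonds between atoms already joined. The step drawn here, read from left to right, is a retro-Diels-Alder loss of an alkyne from a 7-oxanorbornadiene to a furan.

Start with the reactant. It is a bicycle: a six-membered carbon ring of C3, C6, C8, C4, C5 and C1, with one oxygen atom bridging C3 and C4. Those two bridgehead carbons each carry one hydrogen. The six-membered ring holds two carbon-carbon double bonds, C5-C1 and C6-C8. The first bears no substituent: C1 and C5 each carry one hydrogen. The second carries both substituents of the molecule. C6 bears an oxygen that leads on to a methyl carbonate group, and C8 bears a methyl ester group, attached through its carbonyl carbon.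

Now the change. C4-C8 and C3-C6 are the two links that tie the unit of C6 and C8 to the rest of the bicycle, and breaking them gives two separate molecules. One is the alkyne: C6-C8 is a triple bond there, with the carbonate oxygen on C6 and the ester group on C8. The other is furan, a five-membered ring of the bridging oxygen, C3, C1, C5 and C4. In this ring C4-C5 rises to a double bond, C1-C3 rises to a double bond, and C5-C1 drops to a single bond.

Electronic energies in the gas phase, barriers from the reactant at its lowest located minimum; both levels on geometries from B3LYP-D3(BJ)/def2-SVP. 42.2 kcal/mol at B3LYP/def2-SVP, 43.1 kcal/mol at B3LYP-D3(BJ)/def2-SVP: this step's barrier moves by +0.9 kcal/mol between the two. Of its class 153 steps are computed alike: for them that move has a median of -0.1 kcal/mol, and eight of ten lie between -0.5 kcal/mol and +0.7 kcal/mol: this step lies over the upper end of that span. Between B3LYP/def2-SVP and B3LYP-D3(BJ)/def2-SVP the class's median move is small, -0.1 kcal/mol: on a next step of this class computed alike it is the allowance that counts: 0.8 kcal/mol around the barrier at B3LYP/def2-SVP with the median added, as in eight of ten or more of these steps. For this step the sum did not come within the allowance: 42.1 kcal/mol, 1.0 kcal/mol from its barrier at B3LYP-D3(BJ)/def2-SVP.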